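The forecaster could see the drawn structures and the list of bonds that change, and it had no energy or length from the calculation. The step as drawn runs `C[Si](C)(C)[C:9]1=[CH:4][CH2:5]C[CH2:3]1>>C[Si](C)(C)[C:9]1=[CH:3]C[CH:5]=[CH:4]1.[H][H]`.

Reading the drawing, the ring has five members, and the trimethylsilyl group sits on C9. C9 carries a double bond to C4, while C3 and C5 are the two ring carbons joined to the unlabelled methylene. H3 leaves from C3 and H5 leaves from C5. C3-H3 breaks, H5-C5 breaks and H5-H3 forms. Within the ring, C9-C3 rises to a double bond, C5-C4 rises to a double bond and C4-C9 drops to a single bond.

As drawn, from left to right, this step is a loss of dihydrogen from a five-membered ring (a 1,4-elimination across the ring).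

The forecaster reasoned that all of this would happen in one event. It pictured the ring keeping H5 and H3 near each other. The forecaster argued that two strong carbon-hydrogen bonds would be traded for one hydrogen-hydrogen bond and the gain from a conjugated diene. It concluded that the step would be clearly uphill. The barrier was expected to lie well above the reaction energy. The breaking bonds should be stretched at the saddle point. The forming H5-H3 bond should stay considerably longer there than in free dihydrogen. The forecaster judged that each of these bonds would stand about midway through its change. It concluded that the transition state would be central.

Start with the hydrogen pair as it leaves the ring. The departing dihydrogen ends with an H5-H3 distance of 0.76 Å at the product end of the path, and the optimised saddle point has an H5-H3 distance of 0.98 Å at the transition state. The forecast of 1.00 Å for H5-H3 was 0.02 Å too long, which counts as a hit.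

Now the bonds being given up. The starting material has an H5-C5 distance of 1.11 Å at the reactant end of the path, and the saddle point has an H5-C5 distance of 1.58 Å at the transition state. The forecast of 1.48 Å for H5-C5 was 0.10 Å too short, which counts as a hit. The partner bond on the other side of the ring begins with a C3-H3 distance of 1.11 Å at the reactant end of the path. H5-C5 at the transition state, 1.58 Å, and C3-H3, 1.57 Å, are about the same.

For the cost of the step, the level is ωB97M-V/def2-TZVP//B3LYP-D3(BJ)/def2-SVP in the gas phase and the energies are given in electronic energy, unless something else is named; a barrier is counted from the minimum at the reactant end of the path. The step carries a reaction energy in electronic energy between the minima at the two ends of the path at ωB97M-V/def2-TZVP//B3LYP-D3(BJ)/def2-SVP in the gas phase that comes to 31.3 kcal/mol. Several functionals were then applied to the same structures. On the geometries optimised at B3LYP-D3(BJ)/def2-SVP, the saddle point's and those of the minima on both sides, the barrier in electronic energy above the minimum at the reactant end of the path in the gas phase comes to 60.5 kcal/mol at B3LYP-D3(BJ)/def2-SVP, 63.4 kcal/mol at B3LYP-D3(BJ)/6-31G(d), 67.2 kcal/mol at M06-2X/6-31G(d), 66.3 kcal/mol at ωB97X-D/6-311+G(d,p) and 64.2 kcal/mol at ωB97M-V/def2-TZVP. The blind forecast of 61.0 kcal/mol for the barrier in electronic energy above the minimum at the reactant end of the path at ωB97M-V/def2-TZVP//B3LYP-D3(BJ)/def2-SVP in the gas phase was 3.2 kcal/mol too low.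

Next comes the surrounding medium. Going from the gas phase to the SMD (solvation model based on density) continuum model of acetonitrile at B3LYP-D3(BJ)/def2-SVP, in electronic energy, moves the barrier, counted from the reactant at its lowest located minimum, by 0.5 kcal/mol, which counts as about the same. Going from the gas phase to the SMD (solvation model based on density) continuum model of toluene at B3LYP-D3(BJ)/def2-SVP, in electronic energy, moves the barrier, counted from the reactant at its lowest located minimum, by 0.0 kcal/mol, which counts as about the same.

For the look of the saddle point, the bond orders are of Wiberg's kind, in the IAO basis and the charges are IAO charges, at B3LYP-D3(BJ)/def2-SVP. The three bonds to hydrogen show an H5-H3 bond order of 0.49 at the transition state, an H5-C5 bond order of 0.39 and a C3-H3 bond order of 0.40. The ring carbons show a C5-C4 bond order of 1.40, a C9-C3 bond order of 1.37 and a C4-C9 bond order of 1.47. The departing atoms carry charge as well: the starting material has a charge of 0.12 e on H5 at the reactant end of the path, and the saddle point has a charge of 0.01 e on H5 at the transition state. The carbon it leaves has a charge of -0.24 e on C5 at the reactant end of the path, and then a charge of -0.16 e on C5 at the transition state. The path has a single stage, and along the path H5-C5 and C3-H3 change together. On average the three forming and breaking bonds stand at 55% of their change in bond order at the transition state. The blind forecast that the transition state would be central holds: the transition state is central.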